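`C[Si](C)(C)C[C:1]1=[CH:6][CH2:8][CH2:7]1>>C[Si](C)(C)C[C:1]([CH:6]=[CH2:8])=[CH2:7]`

`N#Cc1cccc([C:1]2=[CH:6][CH2:8][CH2:7]2)c1>>N#Cc1cccc([C:1]([CH:6]=[CH2:8])=[CH2:7])c1`

The two reactions shown share their class: either one, taken from left to right as drawn, is an electrocyclic ring opening of a cyclobutene.

The single change between the two structures is the group on C1: the (trimethylsilyl)methyl member carries a (trimethylsilyl)methyl group there, the 3-cyanophenyl member a 3-cyanophenyl group. On the left-hand side of each reaction stands a four-membered ring of C1, C6, C8 and C7, with C1 and C6 joined by a double bond. On the right-hand side stands an open chain of the same four carbons, in the sequence C7, C1, C6, C8, with two double bonds. In both members C8-C7 breaks, and with it the ring is gone. C6-C8 rises to a double bond, C1-C7 rises to a double bond, and C6-C1 drops to a single bond. The changed group sits directly on C1 on each side, an atom whose bonds change. On the left-hand side C1 is a ring atom bonded to C7, one end of the bond that breaks; on the right-hand side C1 is an inner carbon of the chain, double-bonded to C7 and single-bonded to C6. In the (trimethylsilyl)methyl member the atom on C1 is a methylene carbon, which bears the silicon with its three methyl groups. In the 3-cyanophenyl member it is a carbon of a benzene ring, and the cyano group stands meta to that carbon.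

The reaction energies compared come from the single level B3LYP-D3(BJ)/def2-SVP, for the gas phase; two reaction energies within 1.0 kcal/mol of each other are too close to call; otherwise the more negative one is named as the lower; the structures of reactants and products were optimised once, at B3LYP-D3(BJ)/def2-SVP, and their harmonic frequencies come from that level too; right-hand side less left-hand side, taken between the reactant and the product, each at its lowest located minimum: that is either member's reaction energy; free energy is meant at 298.15 K, with each molecule as an ideal gas at 1 atm.

In electronic energy the (trimethylsilyl)methyl member shows a reaction energy of -9.3 kcal/mol, the 3-cyanophenyl member one of -5.9 kcal/mol: the (trimethylsilyl)methyl member is lower in reaction energy by 3.4 kcal/mol.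

In free energy the reaction energy of the (trimethylsilyl)methyl member is -9.7 kcal/mol and that of the 3-cyanophenyl member -6.9 kcal/mol: the (trimethylsilyl)methyl member is lower in reaction energy by 2.8 kcal/mol.

The difference, the 3-cyanophenyl member's reaction energy less the (trimethylsilyl)methyl member's, is itself a reaction energy: that of a formal exchange, the 3-cyanophenyl member's reaction run forwards and the (trimethylsilyl)methyl member's run backwards.

On going from electronic energy to free energy the reaction energy of the (trimethylsilyl)methyl member shifts by -0.4 kcal/mol, the one of the 3-cyanophenyl member by -1.0 kcal/mol: the difference goes from +3.4 kcal/mol to +2.8 kcal/mol, a change of 0.6 kcal/mol.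

Within the class (177 counted pairs from 120 reactions), one reaction energy shifts by 1.2 kcal/mol and a pair's difference by 0.4 kcal/mol (median sizes); in eight pairs out of ten the difference changes by 0.7 kcal/mol at most; a lower member can be named in electronic energy in 114 pairs: in free energy the same member is lower in 108, the other in none, and the call is too close in 6; the pairs counted for the class include this pair.

In the case of one more pair from this class, estimate the difference in free energy by the one in electronic energy; eight times out of ten the two lie within 0.7 kcal/mol; of the 114 ranked pairs the ranking survives in 108; a difference changes by 0.4 kcal/mol in the median, a reaction energy on its own shifts by 1.2 kcal/mol: at least twice as much; the 0.7 kcal/mol reflects how the differences scatter, not how accurate the harmonic treatment is.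

The rule, applied to this pair, misses by 0.6 kcal/mol, within the 0.7 kcal/mol allowed; the ranking is the same both times: the (trimethylsilyl)methyl member lies lower in electronic energy and in free energy.

How often such an estimate holds was counted on some computed cases of the class; for further cases it may hold less often.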